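`CC[C@@H](C)[c:1]1[n:3][s:8][c:9](=O)[o:2]1`

On C1 of the five-membered ring sits a sec-butyl group, with its stereocentre directly on the ring. C1 is bonded to O2 and N3, and N3 to S8. C9 lies between S8 and O2 and bears a carbonyl oxygen. The step as drawn is `CC[C@@H](C)[c:1]1[n:3][s:8][c:9](=O)[o:2]1>>CC[C@@H](C)[C:1]#[N+:3][S-:8].O=[C:9]=[O:2]`.

The step drawn here, read from left to right, is a loss of carbon dioxide from a 1,3,4-oxathiazol-2-one to a nitrile sulfide.

What has to change? Two ring bonds must break, C1-O2 and S8-C9. The chain of C1, N3 and S8 stays joined, and C9 leaves with O2 and the carbonyl oxygen.

What should this cost from the structures alone? The forecaster reasoned that forming carbon dioxide would supply the main gain. It thought that the reactive dipole on the other side would eat into that gain. The step should therefore end above the reactant in electronic energy. The forecaster argued that the two bonds would break in concert. It also thought that the ring would lose its stabilisation before the products had formed. Those two costs should set the height of the barrier.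

How high does the saddle point stand? Barriers are counted from the reactant at its lowest located minimum; unless something else is named they are given in electronic energy, in the gas phase, at ωB97M-V/def2-TZVP//B3LYP-D3(BJ)/def2-SVP. The calculation arrives at a 39.1 kcal/mol barrier in electronic energy above the reactant at its lowest located minimum at ωB97M-V/def2-TZVP//B3LYP-D3(BJ)/def2-SVP in the gas phase. The blind forecast of 34.0 kcal/mol for the barrier in electronic energy above the reactant at its lowest located minimum at ωB97M-V/def2-TZVP//B3LYP-D3(BJ)/def2-SVP in the gas phase came out 5.1 kcal/mol too low.

From where is that climb counted? The path has a starting point of its own, and from that minimum the computed climb is a 38.2 kcal/mol barrier in electronic energy above the minimum at the reactant end of the path at ωB97M-V/def2-TZVP//B3LYP-D3(BJ)/def2-SVP in the gas phase.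

What do other levels make of the same geometries? The level that optimised them yields a 32.8 kcal/mol barrier in electronic energy above the reactant at its lowest located minimum at B3LYP-D3(BJ)/def2-SVP in the gas phase. Three further levels can be set beside that figure. Set against B3LYP-D3(BJ)/def2-SVP, B3LYP/6-31G(d)//B3LYP-D3(BJ)/def2-SVP moves the barrier, counted from the reactant at its lowest located minimum, by 0.6 kcal/mol, which counts as about the same, both in electronic energy in the gas phase. Next, set against B3LYP-D3(BJ)/def2-SVP, M06-2X/6-31G(d)//B3LYP-D3(BJ)/def2-SVP raises the barrier, counted from the reactant at its lowest located minimum, by 6.6 kcal/mol, both in electronic energy in the gas phase. The remaining comparison is this one: set against B3LYP-D3(BJ)/def2-SVP, PBE0-D3(BJ)/def2-SVP//B3LYP-D3(BJ)/def2-SVP raises the barrier, counted from the reactant at its lowest located minimum, by 5.8 kcal/mol, both in electronic energy in the gas phase.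

What does a surrounding continuum do to the climb? For the first solvent, going from the gas phase to a conductor-like polarizable continuum model of acetonitrile at B3LYP-D3(BJ)/def2-SVP, in electronic energy, lowers the barrier, counted from the reactant at its lowest located minimum, by 2.1 kcal/mol, and going from the gas phase to the SMD (solvation model based on density) continuum model of acetonitrile at B3LYP-D3(BJ)/def2-SVP, in electronic energy, lowers the barrier, counted from the reactant at its lowest located minimum, by 2.5 kcal/mol. For the second solvent, going from the gas phase to a conductor-like polarizable continuum model of toluene at B3LYP-D3(BJ)/def2-SVP, in electronic energy, lowers the barrier, counted from the reactant at its lowest located minimum, by 1.1 kcal/mol, and going from the gas phase to the SMD (solvation model based on density) continuum model of toluene at B3LYP-D3(BJ)/def2-SVP, in electronic energy, lowers the barrier, counted from the reactant at its lowest located minimum, by 1.4 kcal/mol.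

Where does the step lead? The path carries a reaction energy of 16.2 kcal/mol in electronic energy between the minima at the two ends of the path at ωB97M-V/def2-TZVP//B3LYP-D3(BJ)/def2-SVP in the gas phase. The optimising level finds a reaction energy of 8.9 kcal/mol in electronic energy between the minima at the two ends of the path at B3LYP-D3(BJ)/def2-SVP in the gas phase. The two sides show a reaction energy of 21.5 kcal/mol in electronic energy between the separate, relaxed molecules of the two sides at ωB97M-V/def2-TZVP//B3LYP-D3(BJ)/def2-SVP in the gas phase. The blind forecast of 12.0 kcal/mol for the reaction energy in electronic energy between the separate, relaxed molecules of the two sides at ωB97M-V/def2-TZVP//B3LYP-D3(BJ)/def2-SVP in the gas phase came out 9.5 kcal/mol too low.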